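`[CH3:1][OH:4].FC(F)[C:8](c1cccc(C(F)(F)F)c1)=[O:3]`

H1-C8 and H4-O3 have to be made, and H1-C1 and O4-H4 have to be broken, in `[CH3:1][OH:4].FC(F)[C:8](c1cccc(C(F)(F)F)c1)=[O:3]>>[CH2:1]=[O:4].FC(F)[C@H:8](c1cccc(C(F)(F)F)c1)[OH:3]`. As drawn, from left to right, this step is an uncatalysed transfer of two hydrogens from an alcohol to a carbonyl group.

What are the two molecules on the left? One is methanol, `[CH3:1][OH:4]`, whose carbon C1 carries three hydrogens, H1 among them, and whose oxygen O4 carries H4. The other is the ketone `[O:3]=[C:8](c1cccc(C(F)(F)F)c1)C(F)F`, with its carbonyl carbon C8 double-bonded to O3.

What sits at C8 besides O3? Two carbon groups stand there: a difluoromethyl group and a benzene ring. That six-membered ring bears a trifluoromethyl group meta to C8. In the ketone, C8 carries no hydrogen.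

Where does each hydrogen end up? H1 passes from C1 to C8, a transfer from carbon to carbon. H4 passes from O4 to O3, a transfer from oxygen to oxygen.

What happens to the two carbon-oxygen bonds? C1-O4 rises to a double bond, and the methanol carbon ends as the methylene end of formaldehyde, `C=O`. C8-O3 drops to a single bond.

What does the ketone become? It becomes the alcohol `[OH:3][C@@H:8](c1cccc(C(F)(F)F)c1)C(F)F`, with the former H4 on O3. Its C8 carries four different groups, the former H1, the hydroxyl oxygen O3, the difluoromethyl group and the ring, and it is drawn as a stereocentre of one configuration.

Barriers are told in electronic energy, at B3LYP-D3(BJ)/def2-SVP; barriers are heights above the separated molecules; the geometries are those optimised in the gas phase, and a solvent model enters by single-point energies on them. This step has a barrier of 21.4 kcal/mol in the gas phase and one of 22.5 kcal/mol in a conductor-like polarizable continuum model of toluene: a change of +1.1 kcal/mol. In the class as counted, 249 steps, the shifts centre on a median of +1.4 kcal/mol, with eight of ten inside +1.0 kcal/mol to +1.7 kcal/mol; this step, itself counted, lies within that span. Turning to a further step of this class, the barrier in the conductor-like model of toluene is estimated as the one in the gas phase plus 1.4 kcal/mol, in most cases within 0.4 kcal/mol, the farthest that the span runs from its median; the margin takes up the spread of the shift: how near a continuum model comes to a real solvent is another matter. This step's barrier by the rule is 21.4 kcal/mol plus 1.4 kcal/mol, which is 22.8 kcal/mol; computed in the conductor-like model of toluene, the barrier is 22.5 kcal/mol, so that 0.3 kcal/mol lies between the two, inside the margin; had nothing been added, 1.1 kcal/mol would lie between the two.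

How often such an estimate holds was counted on some computed cases of the class; for further cases it may hold less often.

With the geometries unchanged, a better level, ωB97M-V/def2-TZVP, gives this step a gas-phase barrier of 30.6 kcal/mol.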